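How close can somebody get to the barrier and the transition state of this step from the drawn structures alone?

Let us start with what the forecaster could see, and what stayed hidden from it. It had the structures, the list of bonds that change and the questions to answer. It had no number from the calculation: no energy, no length, no charge. Take the same view for a moment.

The reaction is `Clc1ccccc1[C:4]#[N+:3][S-:5].CS[CH:1]=[CH2:9]>>CS[C@H:1]1[C:4](c2ccccc2Cl)=[N:3][S:5][CH2:9]1`. The step drawn here, read from left to right, is a 1,3-dipolar cycloaddition of a nitrile sulfide to an alkene. Partner A is `[S-:5][N+:3]#[C:4]c1ccccc1Cl`, which bears N3, C4 and S5, and partner B is `[CH2:9]=[CH:1]SC`, which bears C1 and C9.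

Read the drawing with me. Partner A is a chain of three atoms, C4, N3 and S5, and C4 carries a phenyl ring with a chlorine on the ring carbon next to the point of attachment. It is drawn with a positive charge on N3 and a negative charge on S5. In partner B, C1 carries a methylthio group and C9 is a methylene end. The drawn product has a five-membered ring. Its members are C1, C4, N3, S5 and C9. The new bonds are C4-C1 and S5-C9. C1-C9 drops to a single bond. The triple bond C4-N3 of partner A appears as a double bond in the product.

Now the forecaster's reasoning. The forecaster pictured a reactive, short-lived dipole meeting an alkene made electron-rich by the methylthio group. It mistakenly expected the chlorophenyl ring to be twisted out of conjugation, though a ring on a linear nitrile sulfide stays conjugated however it turns, and from that mistake it inferred that the dipole should gain no strong stabilization from the ring. The forecaster reasoned from these points to one figure for the barrier above the complex of the partners. The forecaster argued that sulfur should form intrinsically long bonds. It expected S5-C9 to stand longer than C4-C1 at the saddle point. Both contacts should stay stretched beyond their final single-bond lengths. The forecaster reasoned that two strong sigma bonds would replace weak pi interactions, and that the step should release much energy. It concluded that the transition state should come early.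

Now to the calculation, and to the geometry. For scale, the optimised product has C4-C1 at 1.53 Å at the product end of the path and S5-C9 at 1.85 Å. Back at the saddle point, the carbon-carbon contact shows C4-C1 at 2.21 Å at the transition state. The forecast of 2.25 Å for C4-C1 was 0.04 Å too long, which counts as a hit. The sulfur-carbon contact comes with S5-C9 at 2.62 Å. The forecast of 2.45 Å for S5-C9 was 0.17 Å too short.

Next comes the question of bonding at the saddle point, and here charges are IAO charges and bond orders are Wiberg bond orders in the IAO basis, at B3LYP-D3(BJ)/def2-SVP. The two new bonds carry a C4-C1 bond order of 0.31 at the transition state and an S5-C9 bond order of 0.32. The two bonds already present in the partners stand at a C4-N3 bond order of 2.12 and a C1-C9 bond order of 1.57. C4-C1 has covered 31% of the way to its product bond order, and S5-C9 has covered 33% of the way to its product bond order. On average the two forming bonds stand at 32% of their change in bond order. S5-C9 and C4-C1 are about equally far along at the transition state. The path runs in one stage. The blind forecast that the transition state would be early holds: this is an early transition state.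

Follow the charge next. The sulfur terminus appears as S5 with a charge of -0.10 e at the reactant end of the path and then as S5 with a charge of 0.04 e at the transition state. The carbon terminus of the same partner shows C4 with a charge of 0.13 e at the reactant end of the path and then C4 with a charge of 0.11 e at the transition state. On partner B, the methylene end appears as C9 with a charge of -0.33 e at the reactant end of the path and then as C9 with a charge of -0.29 e at the transition state. Looking at whole molecules, we find a net charge of 0.00 e on partner A at the transition state and a net charge of 0.00 e on partner B at the transition state.

Now we come to energies, and unless something else is named, an energy here is an electronic energy at ωB97M-V/def2-TZVP on geometries from B3LYP-D3(BJ)/def2-SVP in the gas phase, and a barrier is counted from the complex of the two partners. The frontier orbitals of the partners are next. The gap from the HOMO of partner B to the LUMO of partner A at B3LYP-D3(BJ)/def2-SVP, 3.7 eV, is smaller than the gap from the HOMO of partner A to the LUMO of partner B at B3LYP-D3(BJ)/def2-SVP, 6.1 eV. Each partner also pays for reaching its saddle-point shape, and the electronic distortion energy of partner A at B3LYP-D3(BJ)/def2-SVP in the gas phase, 19.4 kcal/mol, is larger than that of partner B, 7.3 kcal/mol. Set beside that cost is an electronic interaction energy of -20.6 kcal/mol between the two distorted partners at the transition state at B3LYP-D3(BJ)/def2-SVP in the gas phase. Across the whole step the calculation has a -41.6 kcal/mol reaction energy in electronic energy between the minima at the two ends of the path at ωB97M-V/def2-TZVP//B3LYP-D3(BJ)/def2-SVP in the gas phase.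

How high is the climb itself? In the calculation, keeping the structures of the saddle point and of the minima on both sides as B3LYP-D3(BJ)/def2-SVP gave them, the barrier in electronic energy above the complex of the two partners in the gas phase is 16.2 kcal/mol at B3LYP-D3(BJ)/def2-SVP, 20.2 kcal/mol at M06-2X/def2-TZVP, 14.6 kcal/mol at PBE0-D3(BJ)/def2-SVP, 15.5 kcal/mol at PBE0-D3(BJ)/def2-TZVP and 18.4 kcal/mol at ωB97M-V/def2-TZVP. The blind forecast of 12.0 kcal/mol for the barrier in electronic energy above the complex of the two partners at ωB97M-V/def2-TZVP//B3LYP-D3(BJ)/def2-SVP in the gas phase was 6.4 kcal/mol too low.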